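The groups on and next to the reacting atoms can be read off the drawing of the step: `COC(=O)[N-:5][N+:3](C)=[CH2:1].NC(=O)[CH:4]=[CH2:6]>>COC(=O)[N:5]1[N:3](C)[CH2:1][CH2:6][C@H:4]1C(N)=O`. As drawn, from left to right, this step is a 1,3-dipolar cycloaddition of an azomethine imine to an alkene. The left-hand molecule, `[CH2:1]=[N+:3](C)[N-:5]C(=O)OC`, is built on a three-atom chain of C1, N3 and N5. C1 is a methylene end, joined by a double bond to N3. N3 carries a methyl group and a formal positive charge. N5, at the other end of the chain, carries a formal negative charge and a methoxycarbonyl group, whose carbonyl carbon is bonded directly to N5. The partner, `[CH2:6]=[CH:4]C(N)=O`, is acrylamide: C6 is its methylene end, joined by a double bond to C4, and C4 carries one hydrogen and the carbamoyl group. On the right stands one neutral molecule, `COC(=O)[N:5]1[C@H:4](C(N)=O)[CH2:6][CH2:1][N:3]1C`, with a five-membered ring of N5, N3, C1, C6 and C4, in that order around the ring. C1-C6 is a new bond, and N5-C4 is a new bond. C1-N3 drops to a single bond, and C6-C4 drops to a single bond. The formal charges on N3 and N5 are gone. C4 is drawn as a stereocentre, bonded to N5, C6, the carbamoyl group and one hydrogen. By reaction energy is meant the difference between the separate, relaxed molecules of the two sides; one set of geometries, optimised at B3LYP-D3(BJ)/def2-SVP, serves both levels; the comparison is of electronic energies in the gas phase. The reaction energy of this step is -57.0 kcal/mol at B3LYP-D3(BJ)/def2-SVP, -46.9 kcal/mol at B3LYP-D3(BJ)/def2-TZVP; that is a shift of +10.1 kcal/mol. Over 238 counted steps of this class, shifts run from +8.0 kcal/mol to +10.1 kcal/mol in eight cases of ten, with a median of +8.8 kcal/mol; among those counted, this step lies at the upper end of that span. For a further step in this class, the class's rule gives its reaction energy at B3LYP-D3(BJ)/def2-TZVP as the one at B3LYP-D3(BJ)/def2-SVP plus 8.8 kcal/mol, with a margin of 1.3 kcal/mol, that span's farthest reach from its median; what the margin covers is the shift's spread among the counted steps, not the error of either level. Worked on this step, -57.0 kcal/mol plus 8.8 kcal/mol makes -48.2 kcal/mol, against -46.9 kcal/mol at B3LYP-D3(BJ)/def2-TZVP; the difference, 1.3 kcal/mol, is inside the margin.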